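The bonds to make and break stand in the drawing `FC(F)(F)c1cccc(S[C:2]([O:3][CH2:8][CH:5]=[CH2:9])=[S:6])c1>>FC(F)(F)c1cccc(S[C:2](=[O:3])[S:6][CH2:9][CH:5]=[CH2:8])c1`: S6-C9 has to be made and O3-C8 has to be broken. As drawn, from left to right, this step is a concerted [3,3] rearrangement of an O-allylic thiono compound to the S-allylic thiolo compound.

The reactant is built around one carbon, C2, which carries three heteroatoms: S6, doubly bonded as a thione sulfur; O3, singly bonded; and a further sulfur that links C2 to a benzene ring. That ring has a trifluoromethyl group meta to the sulfur. From O3 runs an allyl chain. C8 is the methylene on oxygen, C5 is the middle carbon with one hydrogen, and C9 is the terminal methylene, doubly bonded to C5. The three carbons of the chain bear hydrogen only.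

S6 and C9 are the two ends that have to meet. At the saddle point the reacting atoms S6, C2, O3, C8, C5 and C9 form a ring of six atoms, in a boat. In the same step, C2-O3 rises to a double bond, S6-C2 drops to a single bond, C8-C5 rises to a double bond and C5-C9 drops to a single bond.

What is new in the product sits at two places. C2 is now a carbonyl carbon with two sulfur neighbours, and the allyl group hangs on S6 by C9, the old terminal carbon, with C8 as the new terminal methylene.

Electronic energies in the gas phase, barriers from the reactant at its lowest located minimum; both levels on geometries from B3LYP-D3(BJ)/def2-SVP. -2.9 kcal/mol: by so much this step's barrier moves from B3LYP/def2-SVP, 26.4 kcal/mol, to B3LYP-D3(BJ)/def2-SVP, 23.5 kcal/mol. The class's own record, 201 steps computed alike: a median move of -2.2 kcal/mol, eight of ten from -3.5 kcal/mol to -1.0 kcal/mol: this step lies inside that span. With the median of the class added, the barrier at B3LYP/def2-SVP met the one at B3LYP-D3(BJ)/def2-SVP within 1.3 kcal/mol in eight of ten or more of the counted steps; the same sum and allowance serve for a next step computed alike. This step's own two misses: 2.9 kcal/mol with nothing added, 0.7 kcal/mol with the median added (24.2 kcal/mol against 23.5 kcal/mol); the second is within the allowance. The 201 steps counted include this step.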